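I start with what is drawn: `C[C:8]1=[CH:1][CH:3]=[CH:2]C1.c1coc([CH:7]=[O:4])n1>>C[C@:8]12C[C@H:2]([CH:3]=[CH:1]1)[O:4][C@H:7]2c1ncco1`. C8 carries the methyl group. C1, C3 and C2 each carry one hydrogen. The ring methylene links C2 back to C8. The second molecule is an aldehyde: C7 carries a hydrogen, the double bond to O4, and an oxazole ring, attached at the ring carbon between oxygen and nitrogen. One reacting end of the diene bears the methyl group, and the other end bears a hydrogen.

Now I go through the bonds. Two bonds form: C8-C7 and C2-O4. C7-O4 drops to a single bond. C8-C1 drops to a single bond, and so does C3-C2. C1-C3 rises to a double bond. The new ring holds six atoms: C8, C1, C3, C2, O4 and C7. The methyl group stays on C8, and the oxazole ring stays on C7.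

As drawn, from left to right, this step is a hetero-Diels-Alder reaction of a diene with a heterodienophile.

Two questions are open. How high is the climb from the separated molecules to the saddle point? And which of several numbers do I call the barrier?

I fix my convention. What follows is electronic energy at ωB97M-V/def2-TZVP on geometries from B3LYP-D3(BJ)/def2-SVP in the gas phase, with each barrier counted from the separated molecules, wherever nothing else is named. The calculation gives a barrier of 17.6 kcal/mol at ωB97M-V/def2-TZVP//B3LYP-D3(BJ)/def2-SVP in the gas phase, in electronic energy, above the separated molecules.

That is my starting number, and I move on. Next comes a barrier of 19.6 kcal/mol at ωB97M-V/def2-TZVP//B3LYP-D3(BJ)/def2-SVP in the gas phase, in electronic energy with zero-point energy, above the separated molecules.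

One step on, I note a barrier of 18.7 kcal/mol at ωB97M-V/def2-TZVP//B3LYP-D3(BJ)/def2-SVP in the gas phase, in enthalpy, above the separated molecules.

The quantity I need now is the one that enters a rate constant: the difference between the saddle point and the reactants in their standard state, at fixed temperature and pressure, with the thermal motion of both counted. I write down a barrier of 33.4 kcal/mol at ωB97M-V/def2-TZVP//B3LYP-D3(BJ)/def2-SVP in the gas phase, in free energy (harmonic, 1 atm), above the separated molecules.

Then I change the treatment of the low modes. This version comes out as a barrier of 33.7 kcal/mol at ωB97M-V/def2-TZVP//B3LYP-D3(BJ)/def2-SVP in the gas phase, in free energy (low modes after Grimme, 1 atm), above the separated molecules.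

The standard state is the last thing I change, and I do it for both treatments. The harmonic route reaches a barrier of 31.5 kcal/mol at ωB97M-V/def2-TZVP//B3LYP-D3(BJ)/def2-SVP in the gas phase, in free energy (harmonic, 1 M), above the separated molecules. The route with the treated low modes reaches a barrier of 31.8 kcal/mol at ωB97M-V/def2-TZVP//B3LYP-D3(BJ)/def2-SVP in the gas phase, in free energy (low modes after Grimme, 1 M), above the separated molecules.

That leaves the far end of the path, the bicyclic product. The step has a -2.1 kcal/mol reaction energy at B3LYP-D3(BJ)/def2-SVP in the gas phase, in electronic energy, between the minima at the two ends of the path. It also has a -8.6 kcal/mol reaction energy at ωB97M-V/def2-TZVP//B3LYP-D3(BJ)/def2-SVP in the gas phase, in electronic energy, between the minima at the two ends of the path.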